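`[n:1]1[cH:2][n:6][cH:5][cH:7][cH:3]1`

Both reactions start from the same six-membered ring with two nitrogens, N1 and N6, on either side of C2, and both ask that ring to do the same thing. C2 and C7 stand opposite each other across the ring, and a new bond, C7-C2, forms between them. That splits the ring into two four-membered rings sharing the new bond, each holding one carbon-nitrogen double bond. For the parent compound the step is `[n:1]1[cH:2][n:6][cH:5][cH:7][cH:3]1>>[N:1]1=[CH:3][CH:7]2[CH:2]1[N:6]=[CH:5]2`.

What is changed is the group on C2. In `[cH:7]1[cH:3][n:1][cH:2][n:6][cH:5]1` that carbon carries a hydrogen; in `N[c:2]1[n:1][cH:3][cH:7][cH:5][n:6]1` it carries an amino group. The change sits directly on one of the two atoms that get the new bond, with N1 and N6 as its neighbours. C7 keeps its hydrogen in both compounds.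

What does the amino group do to the height of the climb? Where along the path does each transition state lie? How is charge spread over the two carbons that are being joined?

A word on conventions before any energy: barriers are counted from the minimum at the reactant end of the path; unless something else is named they are given in electronic energy, in the gas phase, at ωB97M-V/def2-TZVP//B3LYP-D3(BJ)/def2-SVP. The calculation finds that from the hydrogen member to the amino member the barrier in electronic energy above the minimum at the reactant end of the path at ωB97M-V/def2-TZVP//B3LYP-D3(BJ)/def2-SVP in the gas phase goes up by 3.5 kcal/mol, from 84.4 kcal/mol to 87.9 kcal/mol.

Next, where the step ends. According to the calculation, the reaction energy in electronic energy between the minima at the two ends of the path at ωB97M-V/def2-TZVP//B3LYP-D3(BJ)/def2-SVP in the gas phase for the hydrogen member, 70.2 kcal/mol, is lower than that for the amino member, 80.5 kcal/mol.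

Then the place of each saddle point on its path. The calculation finds that the transition state of the hydrogen member is central, while the transition state of the amino member is late.

For the charges, bond orders are Wiberg bond orders in the IAO basis and charges are IAO charges, at B3LYP-D3(BJ)/def2-SVP. The group stands on C2. That atom is the one to ask about at the start, and the calculation finds that the charge on C2 at the transition state of the amino member, 0.41 e, is more positive than that at the transition state of the hydrogen member, 0.25 e. Its partner across the ring comes next, and here the calculation finds that the charge on C7 at the transition state of the amino member, -0.37 e, is more negative than that at the transition state of the hydrogen member, -0.32 e.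

The geometries have energies at their own level too. There the calculation gives a 91.7 kcal/mol barrier in electronic energy above the minimum at the reactant end of the path at B3LYP-D3(BJ)/def2-SVP in the gas phase for the hydrogen member. For the other compound it gives a 96.0 kcal/mol barrier in electronic energy above the minimum at the reactant end of the path at B3LYP-D3(BJ)/def2-SVP in the gas phase for the amino member.

Which charge on C7 goes with the lower barrier in this pair?

In this pair the lower barrier in electronic energy above the minimum at the reactant end of the path at ωB97M-V/def2-TZVP//B3LYP-D3(BJ)/def2-SVP in the gas phase goes with the less negative charge on C7 at the transition state.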